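`C[C@H]1C[C@]2(C1)[O:4][CH2:9]2`

Two bonds have to break and one has to form. C9-H9a breaks and C9-H9b breaks, both at one carbon of the three-membered ether ring, and H9a-H9b forms. The labelled reaction is `C[C@H]1C[C@]2(C1)[O:4][CH2:9]2>>C[C@H]1C[C@]2(C1)[O+:4]=[C-:9]2.[H][H]`.

What does the starting structure look like? In `C[C@H]1C[C@]2([CH2:9][O:4]2)C1` the atoms C9 and O4 share a small ring with a spiro carbon, which also belongs to a four-membered carbon ring that bears a methyl group. C9 is a methylene carbon, and H9b and H9a are its two hydrogen atoms.

What is left when both hydrogen atoms have gone? The two leave as `[H][H]`. The other product is `C[C@H]1C[C@]2([C-:9]=[O+:4]2)C1`, drawn with a negative formal charge on C9 and a positive one on O4. C9-O4 rises to a double bond in the drawing, and the spiro skeleton is kept.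

Which atoms take part at the saddle point? C9, H9b and H9a do, and there the reacting atoms form a ring of three atoms. Saddle point and minima were optimised at B3LYP-D3(BJ)/def2-SVP; every other level is a single point on those geometries.

How high is the climb, and what does the step cost from end to end? A convention comes before any energy: energies are given in electronic energy at B3LYP-D3(BJ)/def2-SVP in the gas phase, unless something else is named, and a barrier is counted from the minimum at the reactant end of the path. For the climb the calculation gives a barrier of 91.7 kcal/mol in electronic energy above the minimum at the reactant end of the path at B3LYP-D3(BJ)/def2-SVP in the gas phase. Between the two ends it gives a 70.9 kcal/mol reaction energy in electronic energy between the minima at the two ends of the path at B3LYP-D3(BJ)/def2-SVP in the gas phase.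

What does the barrier become when the dispersion term is left out? The calculation then gives a barrier of 92.4 kcal/mol in electronic energy above the minimum at the reactant end of the path at B3LYP/def2-SVP//B3LYP-D3(BJ)/def2-SVP in the gas phase. On the size of that change, at B3LYP-D3(BJ)/def2-SVP, in electronic energy, the D3(BJ) dispersion term moves the barrier, counted from the minimum at the reactant end of the path, by 0.7 kcal/mol, which counts as about the same. The reaction energy comes out as a 70.5 kcal/mol reaction energy in electronic energy between the minima at the two ends of the path at B3LYP/def2-SVP//B3LYP-D3(BJ)/def2-SVP in the gas phase.

What does the next level in the series give? Here the calculation finds a barrier of 98.1 kcal/mol in electronic energy above the minimum at the reactant end of the path at M06-2X/def2-TZVP//B3LYP-D3(BJ)/def2-SVP in the gas phase. Against the geometry's own level, in electronic energy in the gas phase, the change from B3LYP-D3(BJ)/def2-SVP to M06-2X/def2-TZVP//B3LYP-D3(BJ)/def2-SVP raises the barrier, counted from the minimum at the reactant end of the path, by 6.4 kcal/mol. The step from end to end has a 70.9 kcal/mol reaction energy in electronic energy between the minima at the two ends of the path at M06-2X/def2-TZVP//B3LYP-D3(BJ)/def2-SVP in the gas phase.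

And the remaining level? Its reaction energy is taken up ahead of the barrier, and the calculation gives a 68.8 kcal/mol reaction energy in electronic energy between the minima at the two ends of the path at ωB97M-V/def2-TZVP//B3LYP-D3(BJ)/def2-SVP in the gas phase. For the barrier it gives a barrier of 95.0 kcal/mol in electronic energy above the minimum at the reactant end of the path at ωB97M-V/def2-TZVP//B3LYP-D3(BJ)/def2-SVP in the gas phase. Against the geometry's own level, in electronic energy in the gas phase, the change from B3LYP-D3(BJ)/def2-SVP to ωB97M-V/def2-TZVP//B3LYP-D3(BJ)/def2-SVP raises the barrier, counted from the minimum at the reactant end of the path, by 3.3 kcal/mol.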